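Let us begin with what you can read off the drawing. Here is the methoxy member: `CC/[CH:1]=[N+:7](/C)[CH2-:5].CO[C:2]#[CH:9]>>CC[C@@H:1]1[N:7](C)[CH2:5][C:2](OC)=[CH:9]1`. Both members start from `[CH2-:5]/[N+:7](C)=[CH:1]\CC`, with a negative charge drawn on C5, a positive one on N7 and an ethyl group on C1. What is the other partner? In the methoxy member it is `[CH:9]#[C:2]OC`, and the oxygen of the methoxy group sits directly on C2, an atom where a new bond forms. In the hydroxymethyl member it is `[CH:9]#[C:2]CO`, where a saturated carbon stands on C2 and the oxygen sits on that carbon. The one change is the group on C2. Which bonds must form? Two bonds form, C5-C2 and C1-C9, and they close a five-membered ring. C1-N7 drops to a single bond. In the product `CC[C@H:1]1[CH:9]=[C:2](OC)[CH2:5][N:7]1C` the methoxy group stays on C2, and C2 carries a double bond to C9.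

What would you expect from these structures alone? The forecaster reasoned that the oxygen on C2 would conjugate with the triple bond and, mistakenly, that it would load electron density onto that carbon; such conjugation in fact loads the far carbon, C9. The carbanion end at C5 would then have to attack C2, and on that mistaken premise the forecaster judged this a mismatched sense of attack. The forecaster thought the saturated carbon of the hydroxymethyl group would leave its alkyne an ordinary partner. It also pictured the hydroxyl group leaning toward C5 for a weak contact that should stabilise the forming bonds. The forecaster concluded that the methoxy member would have the clearly higher barrier, and it guessed a definite gap to the hydroxymethyl member.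

The setting, unless another is named: electronic energy, ωB97M-V/def2-TZVP//B3LYP-D3(BJ)/def2-SVP, the gas phase; a barrier is measured from the separated molecules. The blind forecast that the hydroxymethyl member would have the lower barrier holds: the barrier in electronic energy above the separated molecules at ωB97M-V/def2-TZVP//B3LYP-D3(BJ)/def2-SVP in the gas phase for the methoxy member, 1.1 kcal/mol, is higher than that for the hydroxymethyl member, -0.3 kcal/mol. In the calculation, the barrier in electronic energy above the separated molecules at ωB97M-V/def2-TZVP//B3LYP-D3(BJ)/def2-SVP in the gas phase of the hydroxymethyl member lies 1.4 kcal/mol below that of the methoxy member. As for the size of that gap, the blind forecast of 4.0 kcal/mol for the gap by which the hydroxymethyl member would lie below the other, both barriers taken in electronic energy above the separated molecules at ωB97M-V/def2-TZVP//B3LYP-D3(BJ)/def2-SVP in the gas phase, came out 2.6 kcal/mol too large.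

Now look at each transition state. Charges are IAO charges and bond orders are Wiberg bond orders in the IAO basis, at B3LYP-D3(BJ)/def2-SVP. Where on the path do you find them? The transition state is early in both members. How far has each forming bond come? Start with the member that has its oxygen on C2: at the transition state of the methoxy member, C5-C2 and C1-C9 are about equally far along. And the other member? C1-C9 and C5-C2 are about equally far along at the transition state of the hydroxymethyl member. The two members are about the same in the mean share of their change in bond order that the two forming bonds have made, the charge on C1 and the charge on C5, all at the transition state.

How evenly do the two bonds change? The synchronicity at the transition state of the methoxy member, 0.85, is smaller than that at the transition state of the hydroxymethyl member, 0.97. Next, take the atom that carries the varied group, C2: the charge on C2 at the transition state of the hydroxymethyl member, -0.09 e, is more negative than that at the transition state of the methoxy member, 0.12 e. Where does the step end? The reaction energy in electronic energy between the separate, relaxed molecules of the two sides at ωB97M-V/def2-TZVP//B3LYP-D3(BJ)/def2-SVP in the gas phase for the hydroxymethyl member, -87.6 kcal/mol, is higher than that for the methoxy member, -96.5 kcal/mol.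

Now turn to C9, the terminal carbon of the alkyne. The charge on C9 at the transition state of the methoxy member, -0.38 e, is more negative than that at the transition state of the hydroxymethyl member, -0.27 e. Does the charge on C9 go along with the barrier here?

In this pair the lower barrier in electronic energy above the separated molecules at ωB97M-V/def2-TZVP//B3LYP-D3(BJ)/def2-SVP in the gas phase goes with the less negative charge on C9 at the transition state.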